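Look at the two reactants with me, `C[CH:1]=O` and `C/N=C\[OH:6]`, and ask what somebody with no computer would think on seeing them. The forecaster thought at once of a four-centre loss of dihydrogen. You can read the bookkeeping off the drawing yourself. C1 is the carbonyl carbon of the aldehyde and carries H1. O6 is the hydroxyl oxygen of the other reactant and carries H6. In the products, `C/N=C\[O:6][C:1](C)=O` and `[H][H]`, the two hydrogens sit in one molecule and the oxygen sits on the carbonyl carbon. C1-H1 breaks, O6-H6 breaks, H6-H1 forms, and O6-C1 forms. The four reacting atoms make a ring of four at the saddle point.

How did the reasoning go on? The forecaster pictured H1 as a hydride-like centre and H6 as a proton-like one. It reasoned that two hydrogens squeezed into a ring of this size would cost a great deal. It reasoned too that both old bonds would have to give while the two new bonds would repay little at that stage. The methyl group on C1 was thought to push the cost up slightly. The imine nitrogen was mistakenly thought to help O6 as a nucleophile, though the imine in fact draws electron density from that oxygen, and the forecaster judged that this supposed help would fall short of removing the cost. A high barrier was therefore expected.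

What about the geometry? The forecaster expected the two hydrogens to be close to each other but still beyond the distance found in dihydrogen. It expected O6-C1 to be formed in good part, though incompletely. Weighing the forming bonds against the breaking ones, the forecaster concluded that the transition state would be central.

Now to the calculation, geometry before energy. The saddle point shows H6-H1 at 0.94 Å and O6-C1 at 1.92 Å and C1-H1 at 1.57 Å and O6-H6 at 1.35 Å at the transition state. A word on definitions before you look at how far each bond has changed: the charges are IAO charges and the bond orders are of Wiberg's kind, in the IAO basis, at B3LYP-D3(BJ)/def2-SVP on the data set's geometries. For the two breaking bonds, C1-H1 has made 64% of its change in bond order at the transition state, and O6-H6 has made 65% of its change in bond order. For the two forming bonds, H6-H1 has made 44% of its change in bond order, and O6-C1 has made 37% of its change in bond order. Across the ring, on average the four forming and breaking bonds stand at 53% of their change in bond order. And how is the charge spread over the two hydrogens? The calculation gives a charge of -0.08 e on H1 and a charge of 0.23 e on H6.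

How high is the saddle point? A convention is needed here: unless something else is named, an energy here is an electronic energy at B3LYP-D3/TZVP in the gas phase, and a barrier is counted from the separate reactants, each as the data set optimised it on its own. The energies are the RGD1 data set's own, at B3LYP-D3/TZVP; the set assigned the saddle point to this reaction with a trained classifier and reports no path followed from it at a DFT level; bond orders and charges are ours, at B3LYP-D3(BJ)/def2-SVP on the data set's geometries. The calculation gives a barrier of 59.7 kcal/mol in electronic energy at B3LYP-D3/TZVP in the gas phase (above the separate reactants, each as the data set optimised it on its own). Between the two sides it gives a reaction energy of 0.2 kcal/mol in electronic energy at B3LYP-D3/TZVP in the gas phase (between the molecules of the two sides, each as the data set optimised it on its own). For the way back it gives a reverse barrier of 59.6 kcal/mol in electronic energy at B3LYP-D3/TZVP in the gas phase (above the separate products, each as the data set optimised it on its own).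

Now take the guesses one at a time with me. On the height of the barrier, the blind forecast of 62.0 kcal/mol for the barrier in electronic energy at B3LYP-D3/TZVP in the gas phase (above the separate reactants, each as the data set optimised it on its own) came out 2.3 kcal/mol too high. On the distance between the two hydrogens, the blind forecast of 1.05 Å for H6-H1 at the transition state came out 0.11 Å too long, which counts as a hit. On the new bond from oxygen to carbon, the forecast of 1.70 Å for O6-C1 came out 0.22 Å too short. On the look of the saddle point as a whole, the blind forecast that the transition state would be central holds: the transition state is central.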